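Which bonds have to be made and broken in `C/[N+:1]([CH2-:3])=[CH:6]\[C:7](C)=O.C[C:2]#[CH:5]>>C[N:1]1[CH2:3][C:2](C)=[CH:5][C@@H:6]1[C:7](C)=O`, and how high is the barrier of this step?

As drawn, from left to right, this step is a 1,3-dipolar cycloaddition of an azomethine ylide to an alkyne.

The bonds to be made are C6-C5 and C3-C2, each joining one carbon of the ylide to one carbon of the alkyne. No link between two atoms breaks outright: C5-C2 drops to a double bond, and N1 and C6 end up singly bonded. In the ylide `[CH2-:3]/[N+:1](C)=[CH:6]/[C:7](C)=O`, N1 carries the formal positive charge and a methyl group, and it is doubly bonded to C6. C3, singly bonded to N1, is a methylene carbon with the formal negative charge. C6 bears one hydrogen and an acetyl group, attached through its carbonyl carbon C7. The alkyne `[CH:5]#[C:2]C` has a triple bond between C2 and C5; C2 bears a methyl group and C5 a hydrogen. The product `C[C:7](=O)[C@H:6]1[CH:5]=[C:2](C)[CH2:3][N:1]1C` contains a new five-membered ring of N1, C3, C2, C5 and C6, and both formal charges are gone. N1 is a neutral amine nitrogen, and C6, now bearing hydrogen, the acetyl group, N1 and C5, is a stereocentre as drawn.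

Both barriers count from the separated molecules, at B3LYP-D3(BJ)/def2-SVP, with geometries and harmonic frequencies of that level, as ideal gases at 298.15 K and 1 atm each; in this class two molecules meet at the saddle point. Zero-point energy, thermal enthalpy and entropy all change on the way up; the first two changes, and minus the temperature times the third, make the electronic barrier a free energy of activation. The electronic barrier of this step, 4.2 kcal/mol, becomes 16.0 kcal/mol in free energy: the correction amounts to +11.8 kcal/mol. The entropy term alone comes to +11.1 kcal/mol: at the saddle point two molecules move as one unit, and free motion has turned into vibration. Counted over 56 of the class's steps, the correction has a median of +12.9 kcal/mol; the middle four fifths reach from +12.0 kcal/mol to +14.0 kcal/mol; the step told here lies under that range. On a further step of the class add 12.9 kcal/mol to the electronic barrier and keep a margin of 1.1 kcal/mol: that held in at least four of five counted steps. 4.2 kcal/mol plus 12.9 kcal/mol makes 17.1 kcal/mol; computed: 16.0 kcal/mol; the gap, 1.1 kcal/mol, lies inside the margin; the margin is the longer of that range's two sides from the median, so a step beyond the end nearer the median can still lie inside it.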